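I start at the reactant end of the path, with the adduct exactly as drawn. The step in front of me is `CC(C)C[C:1](C1CC1)=[O+:2][BH3-:7]>>CC(C)C[C@@H:1](C1CC1)[O:2][BH2:7]`. I read the left side atom by atom. C1 is the carbonyl carbon. It carries an isobutyl group and a cyclopropyl group. That ring has three carbon atoms. C1 holds a double bond to O2. O2 bears a formal plus charge and is bonded to B7. B7 bears a formal minus charge and holds three hydrogens. One of those hydrogens is H7. C1 holds no hydrogen. Good, that side is clear.

Now the right side. The former H7 stands on C1. C1 has four different groups on it: the former H7, O2, the isobutyl group and the cyclopropyl group. The drawing gives that centre a definite configuration. O2 has single bonds to C1 and B7. B7 holds two hydrogens. The formal charges on O2 and B7 are gone.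

I write down the changes. H7-C1 forms. B7-H7 breaks. C1-O2 drops to a single bond. B7-O2 is drawn single on both sides. The isobutyl group and the ring stay as drawn. H7 is the one atom that changes partner. The step drawn here, read from left to right, is a hydride shift from boron to carbon in the Lewis adduct of a borane and a carbonyl compound.

I fix my terms now. Unless something else is named, an energy here is an electronic energy at B3LYP-D3(BJ)/def2-SVP in the gas phase and a barrier is counted from the minimum at the reactant end of the path. By bond order is meant the Wiberg bond order in the IAO basis, by charge the IAO charge.

With that settled, I go along the path. Where does the transition state lie? 11% of the stretch of the path in which the bonds change lies before the transition state. And how far have the bonds come there by bond order? The two forming and breaking bonds have made 12% of their change in bond order at the transition state, on average: by that measure (under 40% early, over 60% late) it is early; where it lies on the way, in per cent of the stretch, is another measure. How high does the saddle point stand? The climb comes out as a 15.2 kcal/mol barrier at B3LYP-D3(BJ)/def2-SVP in the gas phase, in electronic energy, above the minimum at the reactant end of the path. Beside it stands a 13.5 kcal/mol barrier at ωB97M-V/def2-TZVP//B3LYP-D3(BJ)/def2-SVP in the gas phase, in electronic energy, above the minimum at the reactant end of the path.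

Next, the shape of the path. Along the path the bonds change in one stage.

Now I look at H7, with C1 on one side and B7 on the other. 27% of the way along the stretch of the path in which the bonds change, the electronic energy at B3LYP-D3(BJ)/def2-SVP in the gas phase lies 13.4 kcal/mol above the minimum at the reactant end of the path; H7-C1 measures 1.67 Å (bond order 0.25), B7-H7 measures 1.30 Å (0.64). I stay with H7-C1 and B7-H7 and move on along the path. 95% of the way along that stretch, the energy lies at -5.4 kcal/mol; H7-C1 measures 1.12 Å (bond order 0.86), B7-H7 measures 1.97 Å (0.05).

Even so, the path goes on beyond the point at 95% of that stretch: the energy there is still 21.9 kcal/mol above the minimum at the product end of the path. For the whole step, the calculation finds a -27.3 kcal/mol reaction energy at B3LYP-D3(BJ)/def2-SVP in the gas phase, in electronic energy, between the minima at the two ends of the path.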